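Look at the drawing with nothing else in front of you: `[H]/N=[C:1](/[C:3](C)=[C:5](C)C)[NH:8]C>>C[C:3]([C:5](C)(C)[NH:8]C)=[C:1]=N`. The forecaster pictured a shift of the methylamino nitrogen N8 along a chain of three carbons. What can you read off the structures yourself? On the left, N8 sits on C1, the carbon that also bears the imine nitrogen, and C3 and C5 share a double bond. On the right, N8 sits on C5, which carries two methyl groups, and C1 stands between C3 and the terminal nitrogen in a ketenimine. So N8-C1 breaks, N8-C5 forms, C3-C5 drops to a single bond and C1-C3 rises to a double bond.

How might N8 get across? The forecaster reasoned that N8 must bridge C1 and C5 in a ring of four atoms with C3. It judged this arrangement electronically unfavourable for a thermal shift of a single atom. It argued that a bond exchange over such a short, bent route would be costly. What about the two ends of the step? The forecaster thought the reactant would be stabilised by donation from N8 into the imine carbon. It expected the cumulated ketenimine to be intrinsically higher in energy. The step should therefore be uphill. The forecaster concluded that the saddle point should be late and should look like the product. You would then expect N8-C1 to be slightly longer than N8-C5 at that point.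

Now you can open the calculation. You need one convention for the energies: energies are given in electronic energy at ωB97M-V/def2-TZVP//B3LYP-D3(BJ)/def2-SVP in the gas phase, unless something else is named, and a barrier is counted from the minimum at the reactant end of the path. What separates the two ends of the path? The calculation gives a reaction energy of 17.9 kcal/mol in electronic energy between the minima at the two ends of the path at ωB97M-V/def2-TZVP//B3LYP-D3(BJ)/def2-SVP in the gas phase.

How high is the climb between them? On the geometries optimised at B3LYP-D3(BJ)/def2-SVP, the saddle point's and those of the minima on both sides, the barrier in electronic energy above the minimum at the reactant end of the path in the gas phase comes to 57.9 kcal/mol at B3LYP-D3(BJ)/def2-SVP, 59.5 kcal/mol at M06-2X/def2-TZVP and 58.5 kcal/mol at ωB97M-V/def2-TZVP. The blind forecast of 48.0 kcal/mol for the barrier in electronic energy above the minimum at the reactant end of the path at ωB97M-V/def2-TZVP//B3LYP-D3(BJ)/def2-SVP in the gas phase was 10.5 kcal/mol too low.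

Take the contact that N8 gives up. The optimised structures have N8-C1 measuring 1.39 Å at the reactant end of the path and then N8-C1 measuring 1.52 Å at the transition state. The forecast of 2.05 Å for N8-C1 was 0.53 Å too long.

What of the contact that N8 takes up? Here you find N8-C5 measuring 1.92 Å. The forecast of 1.98 Å for N8-C5 was 0.06 Å too long, which counts as a hit. Set the two side by side: N8-C5 at the transition state, 1.92 Å, is longer than N8-C1, 1.52 Å. For scale, place beside them N8-C5 measuring 1.47 Å at the product end of the path.

Lengths are one measure, and bond orders and charges are another. For these, bond orders are Wiberg bond orders in the IAO basis and charges are IAO charges, at B3LYP-D3(BJ)/def2-SVP. The nitrogen's new contact carries an N8-C5 bond order of 0.52 at the transition state, and the old one carries an N8-C1 bond order of 0.86. Along the carbon chain you read a C3-C5 bond order of 1.19 and a C1-C3 bond order of 1.32.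

What do the charges do? On the migrating atom they run from -0.34 e on N8 at the reactant end of the path to -0.24 e on N8 at the transition state. The carbon that receives it goes from 0.02 e on C5 at the reactant end of the path to 0.20 e on C5 at the transition state. The carbon that lets it go has 0.25 e on C1 at the reactant end of the path and then 0.20 e on C1 at the transition state.

How far has each bond come? N8-C5 has covered 53% of the way to its product bond order, and N8-C1 has covered 25% of the way to its product bond order. The two forming and breaking bonds have made 39% of their change in bond order on average, and the calculation adds a synchronicity of 0.65 at the transition state. As for the sequence, along the path N8-C5 changes before N8-C1, and the path has a single stage.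

Where on the path does the saddle point lie? The blind forecast that the transition state would be late does not hold: the saddle point is early.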